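`C/[CH:5]=[CH:7]\N.[H]/N=[CH:6]/[O:9]C`

The ring of atoms in which the bonds change has four members at the saddle point, C5, C7, C6 and O9, in the reaction `C/[CH:5]=[CH:7]\N.[H]/N=[CH:6]/[O:9]C>>[H]/N=[CH:6]/[C@H:7](N)[C@H:5](C)[O:9]C`. In this step a carbon-carbon bond forms, a carbon-oxygen bond forms, a carbon-oxygen bond breaks and a carbon-carbon double bond becomes a single bond; the steps of its class, steps that start from two molecules, taken from a public data set and computed anew, all share this pattern of bonds between the same elements. Membership goes by the changing bonds and by which of them share an atom, not by what else the molecules bear; the largest member has 10 non-hydrogen atoms.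

One reactant is the enamine `C/[CH:5]=[CH:7]\N`, an open chain of three carbons with its double bond between C5 and C7. C5 carries a methyl group and one hydrogen; C7 carries an amino group and one hydrogen, and the methyl and amino groups are drawn on the same side of the double bond. The other reactant is methyl formimidate, `[H]/N=[CH:6]/[O:9]C`. Its carbon C6 bears one hydrogen, a double bond to an imine nitrogen that holds a hydrogen of its own, and a single bond to O9, and O9 bears a methyl group. The new bond C6-C7 links the imidate carbon to the alkene carbon with the amino group, and the new bond O9-C5 links the oxygen to the alkene carbon with the methyl group; C6-O9 breaks, and C7-C5 drops to a single bond. The product `[H]/N=[CH:6]/[C@H:7](N)[C@H:5](C)[O:9]C` is an open chain in which C7 bears the amino group, one hydrogen and the imine carbon C6, and C5 bears the methyl group, one hydrogen and the methoxy group through O9. Both C5 and C7 are drawn as stereocentres of defined configuration.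

One level throughout, B3LYP-D3(BJ)/def2-SVP, geometries and harmonic frequencies included; 298.15 K, ideal gases at 1 atm each; in this class two molecules meet at the saddle point; each barrier is taken from the separated molecules. To the electronic barrier are added the changes in zero-point energy and thermal enthalpy and the entropy term, which is minus the temperature times the change in entropy. For this step the calculation gives 59.2 kcal/mol in electronic energy and 72.1 kcal/mol in free energy: its correction is +12.9 kcal/mol. The entropy term alone comes to +13.6 kcal/mol: at the saddle point two molecules move as one unit, and free motion has turned into vibration. Over 170 counted steps of the class: a median correction of +12.6 kcal/mol, +9.8 kcal/mol to +14.2 kcal/mol for four in five; this step's correction lies inside that range. With only the electronic barrier of a further step in hand: add 12.6 kcal/mol, keep 2.8 kcal/mol as margin; at least four of five counted steps lay inside. Here: 59.2 kcal/mol plus 12.6 kcal/mol makes 71.8 kcal/mol, against 72.1 kcal/mol computed: 0.3 kcal/mol apart, inside the margin.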